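The forecaster could see the structures, the bonds that change, the level and the medium, and it could see no number from the calculation. The reaction before it was `COC(=O)[N-:2][N+:5](C)=[CH2:9].C/[CH:4]=[CH:7]\CC#N>>COC(=O)[N:2]1[N:5](C)[CH2:9][C@@H:7](CC#N)[C@H:4]1C`.

The step drawn here, read from left to right, is a 1,3-dipolar cycloaddition of an azomethine imine to an alkene.

In the drawing, partner A is `[CH2:9]=[N+:5](C)[N-:2]C(=O)OC`, which bears N2, N5 and C9, and partner B is `C/[CH:4]=[CH:7]\CC#N`, which bears C4 and C7. N2 carries the methoxycarbonyl group, N5 carries a methyl group and C9 is a methylene end. On the alkene, C4 carries a methyl group and C7 carries a cyanomethyl group. Two bonds form, C9-C7 and N2-C4. C9-N5 and C7-C4 each drop to a single bond. The product is a five-membered ring.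

What should the new bonds look like at the transition state? The forecaster mistook the carbon C9 for the more nucleophilic end, which in an azomethine imine is the terminal nitrogen, N2. It reasoned that the group on N2 would delocalize the negative charge and leave that end less reactive. It thought the methyl on C4 would weigh on the same bond. The forecaster expected C9-C7 to be the tighter bond at the transition state, with N2-C4 the looser one.

What should the climb cost? An internal alkene with no activating group should be a sluggish partner, and the forecaster reasoned that its substitution would add to the cost. That cost would go straight into the barrier.

And where should the saddle point lie on the way from the two molecules to the ring? The forecaster concluded that the transition state would be early.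

How long are the two forming bonds at the saddle point? The optimised structure has C9-C7 measuring 2.26 Å at the transition state. The forecast of 2.12 Å for C9-C7 was 0.14 Å too short, which counts as a hit.

The second new bond comes out as N2-C4 measuring 2.27 Å. The forecast of 2.45 Å for N2-C4 was 0.18 Å too long.

For comparison, the finished ring carries C9-C7 measuring 1.54 Å at the product end of the path and N2-C4 measuring 1.48 Å.

How does the path run, and how high does it climb? The path has a single stage. What follows is electronic energy at M06-2X/def2-TZVP on geometries from B3LYP-D3(BJ)/def2-SVP in the gas phase, with each barrier counted from the separated molecules, wherever nothing else is named. The calculation arrives at a 4.8 kcal/mol barrier above the separated molecules, in electronic energy at M06-2X/def2-TZVP//B3LYP-D3(BJ)/def2-SVP in the gas phase. The blind forecast of 19.0 kcal/mol for the barrier in electronic energy above the separated molecules at M06-2X/def2-TZVP//B3LYP-D3(BJ)/def2-SVP in the gas phase was 14.2 kcal/mol too high.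

What does the whole step release? Once the ring has closed, the balance is a reaction energy of -49.9 kcal/mol between the separate, relaxed molecules of the two sides, in electronic energy at M06-2X/def2-TZVP//B3LYP-D3(BJ)/def2-SVP in the gas phase.

Which orbitals face each other across the two molecules? The calculation places the HOMO of partner A at -6.0 eV at B3LYP-D3(BJ)/def2-SVP and the LUMO of partner A at -1.6 eV at B3LYP-D3(BJ)/def2-SVP. The alkene has the HOMO of partner B at -7.4 eV at B3LYP-D3(BJ)/def2-SVP and the LUMO of partner B at -0.2 eV at B3LYP-D3(BJ)/def2-SVP. The gap from the HOMO of partner A to the LUMO of partner B at B3LYP-D3(BJ)/def2-SVP, 5.8 eV, and the gap from the HOMO of partner B to the LUMO of partner A at B3LYP-D3(BJ)/def2-SVP, 5.8 eV, are about the same.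

Where does the charge sit along the way? Charges are IAO charges and bond orders are Wiberg bond orders in the IAO basis, at B3LYP-D3(BJ)/def2-SVP. The path opens with a charge of -0.39 e on N2 at the reactant end of the path and reaches a charge of -0.32 e on N2 at the transition state. For the carbon end of the dipole the two figures are a charge of -0.19 e on C9 at the reactant end of the path and a charge of -0.15 e on C9 at the transition state. Between the two molecules the split is a net charge of 0.01 e on partner A at the transition state beside a net charge of -0.01 e on partner B at the transition state.

How far have the bonds come at the saddle point? The forming bonds appear as C9-C7 with a bond order of 0.34 at the transition state and N2-C4 with a bond order of 0.27. The two bonds drawn double in the reactants show C9-N5 with a bond order of 1.41 and C7-C4 with a bond order of 1.54. C9-C7 has covered 34% of the way to its product bond order, and N2-C4 has covered 28% of the way to its product bond order. On average the two forming bonds stand at 31% of their change in bond order. The blind forecast that the transition state would be early holds: the saddle point is early.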